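Which bonds have to be made and broken when `Br[C:9](=[CH2:4])[CH:2]=[O:1].C1C[CH:6]=[CH:5]O1>>Br[C:9]1=[CH:2][O:1][C@@H:6]2CCO[C@@H:5]2[CH2:4]1` is read from left to right, and what does each reacting atom bear at the end?

The step drawn here, read from left to right, is a hetero-Diels-Alder reaction of a heterodiene with an alkene.

Two bonds have to be made: C4-C5 and O1-C6. No bond is broken outright; three double bonds each give up their second bond, and one new double bond appears. C4-C9 drops to a single bond, C2-O1 drops to a single bond, C5-C6 drops to a single bond, and C9-C2 rises to a double bond.

The heterodiene is `[CH2:4]=[C:9](Br)[CH:2]=[O:1]`, a three-carbon aldehyde. Its four-atom chain runs O1, C2, C9, C4: O1 is the carbonyl oxygen, C2 is the aldehyde carbon with its one hydrogen, C9 bears the bromine, and C4 is a methylene end. The alkene is `[CH:6]1=[CH:5]OCC1`, a five-membered ring holding one oxygen and two methylene groups, with its double bond between C5 and C6. C5 is bonded directly to the ring oxygen, C6 to a ring methylene group, and each carries one hydrogen. No bond to the bromine changes.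

At the saddle point the reacting atoms O1, C2, C9, C4, C5 and C6 form a ring of six atoms, and the transition state is endo.

In `Br[C:9]1=[CH:2][O:1][C@@H:6]2CCO[C@@H:5]2[CH2:4]1` a new six-membered ring, closed by C4-C5 and O1-C6, is fused to the original five-membered ring along C5-C6. O1 is now an ether oxygen between C2 and C6, and C9 carries its bromine on the new double bond to C2.

On geometries from B3LYP-D3(BJ)/def2-SVP throughout: electronic energies in the gas phase, with barriers from the separated molecules.

From B3LYP/def2-SVP to B3LYP-D3(BJ)/def2-SVP this step's barrier goes from 25.3 kcal/mol to 17.0 kcal/mol: by -8.3 kcal/mol.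

For that change the class's median is -7.4 kcal/mol over 153 steps computed alike; eight of ten lie between -8.5 kcal/mol and -6.5 kcal/mol; this step lies inside that span.

A next step of this class computed alike: its barrier at B3LYP/def2-SVP plus the class's median, give or take 1.1 kcal/mol, is what to expect at B3LYP-D3(BJ)/def2-SVP: it held in eight of ten or more of these steps.

Held against this step: the sum, 17.9 kcal/mol, lies 0.9 kcal/mol from the barrier at B3LYP-D3(BJ)/def2-SVP, 17.0 kcal/mol: inside the allowance.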